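Start with what the forecaster could see, and what stayed hidden. It had the two drawn molecules, the product, the bonds that change, and the level and medium of the calculation. It had no energy, no length and no bond order. You are in the same position for the next few minutes, so look at the drawings with me.

Partner A is `CC[C:5]#[N+:6][O-:2]`, which bears O2, C5 and N6, and partner B is `O=C/[CH:4]=[CH:3]/c1ccco1`, which bears C3 and C4. In partner A the three labelled atoms stand in a row, with an ethyl group on C5, a formal positive charge on N6 and a formal negative charge on O2. In partner B the carbon C3 carries the furyl ring and C4 carries the aldehyde group. What has to happen? C5-C3 forms and O2-C4 forms, and the product holds a new ring of five atoms.

How did the forecaster get from there to its guesses? The forecaster mistook C5 for the nucleophilic end of partner A, which in a nitrile oxide is the oxygen, and reasoned that C5 would attack C3, since the aldehyde group should pull electron density away from that position through conjugation. It expected charge to pass from partner A to partner B through that contact, so the carbon-carbon contact should be the tighter of the two at the saddle point. The forecaster thought that the furyl group would steady whatever positive character builds at C3. The oxygen-carbon contact was expected to be weaker and more electrostatic in nature, so its distance should be the greater one. For the barrier, the forecaster argued that the ethyl group would add some cost and that the enal would take some away. It also expected the furyl group to add a cost of its own at C3. With both new contacts guessed to be long and the ring guessed to be still open, the forecaster concluded that the saddle point would lie early on the path.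

Now the calculation, one thing after the other. Where does the carbon-carbon contact stand? The optimised saddle point has C5-C3 at 2.07 Å at the transition state. The forecast of 2.20 Å for C5-C3 was 0.13 Å too long, which counts as a hit. And the oxygen end? Here the same structure has O2-C4 at 2.27 Å. On this second distance, the forecast of 2.50 Å for O2-C4 was 0.23 Å too long.

How far have the two bonds come? You need a convention before you read such figures: charges are IAO charges and bond orders are Wiberg bond orders in the IAO basis, at B3LYP-D3(BJ)/def2-SVP. In these terms, C5-C3 has made 39% of its change in bond order at the transition state, and O2-C4 has made 25% of its change in bond order. On average the two forming bonds stand at 32% of their change in bond order. As for the position of the saddle point on the path, the blind forecast that the transition state would be early holds: the transition state is early.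

That leaves the height of the climb. A word on the bookkeeping: the level is PBE0-D3(BJ)/def2-TZVP//B3LYP-D3(BJ)/def2-SVP in the gas phase and the energies are given in electronic energy, unless something else is named; a barrier is counted from the complex of the two partners. The calculation finds a barrier of 14.2 kcal/mol in electronic energy above the complex of the two partners at PBE0-D3(BJ)/def2-TZVP//B3LYP-D3(BJ)/def2-SVP in the gas phase. Set against that number, the blind forecast of 12.0 kcal/mol for the barrier in electronic energy above the complex of the two partners at PBE0-D3(BJ)/def2-TZVP//B3LYP-D3(BJ)/def2-SVP in the gas phase was 2.2 kcal/mol too low.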